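The step as drawn: `C=C1[C:1](C)=[NH+:9][CH2:2][C@H:4]1[O-:6]>>[H]/[N:9]=[C:1](\C)C(=C)[CH:4]1[O:6][CH2:2]1`. The steps classed with this one are steps that start from one molecule, taken from a public data set and computed anew; they share one pattern of bonds with it: a carbon-oxygen bond forms and a carbon-nitrogen bond breaks. Of a structure only the changing bonds, and which of them have an atom in common, decide on membership; 10 non-hydrogen atoms is the largest member's size.

Start with what sits on the reacting atoms. C2 is a ring methylene carbon, carrying two hydrogens and bonded to N9 on one side and C4 on the other. C4 carries one hydrogen and the oxygen O6, and its remaining ring bond goes to an unlabelled carbon bearing an exocyclic methylene group. That carbon is also bonded to C1, which holds a methyl group and a double bond to N9. N9 carries one hydrogen and a formal positive charge. O6 carries a formal negative charge and is bonded to C4 alone. The starting molecule is a five-membered ring of C1, N9, C2, C4 and the methylene-bearing carbon: an iminium ion with an alkoxide on the same ring, neutral overall.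

In this step, C2-O6 forms and C2-N9 breaks, and the five-membered ring opens. The product has a new three-membered ring, an epoxide of C2, C4 and O6, and N9 is now the nitrogen of an open-chain imine on C1. Neither N9 nor O6 carries a formal charge in it.

The two barriers told here count from the minimum at the reactant end of the path; in this class one molecule passes through the saddle point; all at B3LYP-D3(BJ)/def2-SVP, geometries and harmonic frequencies too, as an ideal gas at 298.15 K and 1 atm. Three terms lead from the electronic barrier to the free energy of activation: zero-point energy, thermal enthalpy, and minus the temperature times the entropy, each as a change. A correction of -1.2 kcal/mol leads from this step's barrier of 26.5 kcal/mol in electronic energy to 25.3 kcal/mol in free energy. 137 steps counted for the class: a median correction of -2.3 kcal/mol, four in five between -3.4 kcal/mol and -0.6 kcal/mol; this step's correction lies inside that range. Taking 2.3 kcal/mol off the electronic barrier of each of these steps gave the one in free energy to within 1.7 kcal/mol in at least four cases in five: the margin to keep. The rule's answer for this step is 24.2 kcal/mol, the calculated barrier 25.3 kcal/mol; they part by 1.1 kcal/mol: inside the margin.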